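`C[c:9]1[n:10][cH:11][cH:7][n:8][n:1]1.CC(=O)O[CH:2]=[CH2:5]`

A methyl group sits on C9 and the oxygen of an acetate group on C2 in the step `C[c:9]1[n:10][cH:11][cH:7][n:8][n:1]1.CC(=O)O[CH:2]=[CH2:5]>>CC(=O)O[C@@H:2]1[C@:9]2(C)[N:10]=[CH:11][C@@H:7]([N:8]=[N:1]2)[CH2:5]1`. The step drawn here, read from left to right, is a Diels-Alder reaction of an azine with an alkene. The azine `C[c:9]1[n:10][cH:11][cH:7][n:8][n:1]1` is a six-membered ring of C9, N10, C11, C7, N8 and N1. C9 has the two ring nitrogens N1 and N10 as neighbours, while C7 carries a hydrogen and has N8 and C11 as neighbours; the two reacting carbons stand opposite each other in the ring. The alkene `[CH2:5]=[CH:2]OC(C)=O` is vinyl acetate, in which C2 carries one hydrogen besides its oxygen and C5 is a methylene end. The product `CC(=O)O[C@H:2]1[CH2:5][C@H:7]2[CH:11]=[N:10][C@:9]1(C)[N:1]=[N:8]2` is bicyclic: three bridges of two atoms each join C9 and C7. Two new bonds appear on the product side. C9-C2 forms between the methyl-bearing ring carbon and the oxygen-bearing alkene carbon. C7-C5 forms between the hydrogen-bearing ring carbon and the methylene end. C2-C5 drops to a single bond. N1-N8 rises to a double bond, and N10-C11 rises to a double bond. C9-N1, C9-N10, N8-C7 and C11-C7 each drop to a single bond. The energies are electronic, in the gas phase; a reaction energy is the difference between the separate, relaxed molecules of the two sides; both levels are run on one set of geometries, from B3LYP-D3(BJ)/def2-SVP. From B3LYP-D3(BJ)/def2-SVP to B3LYP-D3(BJ)/def2-TZVP this step's reaction energy goes from -13.3 kcal/mol to -8.0 kcal/mol: the reaction energy shifts by +5.3 kcal/mol. Over 586 counted steps of this class, the shift has its median at +6.0 kcal/mol; +5.1 kcal/mol to +7.5 kcal/mol holds eight of ten; this step, one of those counted, lies inside that span. For a further step of this class, its reaction energy at B3LYP-D3(BJ)/def2-SVP plus 6.0 kcal/mol stands for the one at B3LYP-D3(BJ)/def2-TZVP, usually to within 1.5 kcal/mol, as far as that span reaches from the median; it is the shift's spread that the margin measures: how near either level comes to the true value is another matter. This step by the rule: -13.3 kcal/mol plus 6.0 kcal/mol comes to -7.3 kcal/mol; the calculation at B3LYP-D3(BJ)/def2-TZVP has -8.0 kcal/mol, a gap of 0.7 kcal/mol, inside the margin.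

How often such an estimate holds was counted on some computed cases of the class; for further cases it may hold less often.

This step's reaction energy is better taken from ωB97M-V/def2-TZVP, which on the same geometries gives -17.6 kcal/mol.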